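Start with what hangs on the reacting atoms in `C[Si](C)(C)C[C:4]#[N+:1][CH-:9][C:2](C)=[CH2:6]>>C[Si](C)(C)C[C:4]1=[N:1][CH:9]=[C:2](C)[CH2:6]1`: C4 carries a trimethylsilylmethyl group, C2 carries a methyl group, C6 is the methylene end of the alkene, and C9 bears one hydrogen. The step drawn here, read from left to right, is a 1,5-electrocyclisation of a C-vinyl nitrile ylide. On the left sits an open chain: C4 is triply bonded to N1, N1 has the formal positive charge, and its neighbour C9 has the formal negative charge, with the alkene of C2 and C6 attached to C9. On the right sits a neutral five-membered ring made of C4, N1, C9, C2 and C6, with nitrogen as its one heteroatom. The one new bond is C4-C6, which closes that ring; no pair of atoms comes apart. C2-C6 drops to a single bond, and C9-C2 rises to a double bond. The triple bond at N1 is drawn as a double bond in the product, and both formal charges are gone. C6 is now the ring's methylene, bonded to both C2 and C4, and C9 is the ring's one carbon with a single hydrogen on it.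

Electronic energies in the gas phase are used throughout; a reaction energy is the difference between the reactant and the product, each at its lowest located minimum; both levels are run on one set of geometries, from B3LYP-D3(BJ)/def2-SVP. From B3LYP-D3(BJ)/def2-SVP to B3LYP-D3(BJ)/def2-TZVP this step's reaction energy goes from -40.4 kcal/mol to -38.9 kcal/mol: a shift of +1.5 kcal/mol. Over 99 counted steps of this class, the same change of level shifts the reaction energy by +1.2 kcal/mol in the median, by +0.6 kcal/mol to +1.9 kcal/mol in eight of ten; this step, one of those counted, lies inside that span. With a further step of this class in hand, add 1.2 kcal/mol to the value at B3LYP-D3(BJ)/def2-SVP, and the result estimates its reaction energy at B3LYP-D3(BJ)/def2-TZVP, allowing 0.7 kcal/mol (how far the span above reaches from its median); the margin tells how well the one level can stand in for the other in this class, not how accurate either is. For this step the rule yields -40.4 kcal/mol plus 1.2 kcal/mol, that is -39.2 kcal/mol; the calculation at B3LYP-D3(BJ)/def2-TZVP has -38.9 kcal/mol; 0.3 kcal/mol apart, inside the margin. With the geometries unchanged, a better level, ωB97M-V/def2-TZVP, gives this step a reaction energy of -49.3 kcal/mol.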